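Start with what sits on the atoms that will react. In the nitrone `[CH2:6]=[N+:4]([O-:9])C1CC1`, C6 is a bare methylene end with two hydrogens, doubly bonded to N4. N4 holds the formal positive charge and also carries a cyclopropyl ring, and O9 on N4 holds the formal negative charge. In the alkyne `C[C:2]#[C:8]c1ccccn1`, the triple bond runs between C2 and C8. C2 carries a methyl group. C8 carries a pyridine ring, attached through the carbon next to the ring nitrogen. The two ends of the alkyne carry different groups, and the two reacting ends of the nitrone are a carbon and an oxygen. Labelled and drawn in full, the step is `C1CC1[N+:4](=[CH2:6])[O-:9].C[C:2]#[C:8]c1ccccn1>>C[C:2]1=[C:8](c2ccccn2)[O:9][N:4](C2CC2)[CH2:6]1`. The step drawn here, read from left to right, is a 1,3-dipolar cycloaddition of a nitrone to an alkyne.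

Now read the product `C[C:2]1=[C:8](c2ccccn2)[O:9][N:4](C2CC2)[CH2:6]1` against the starting materials. C6 is bonded to C2, and O9 is bonded to C8. Two bonds form, C6-C2 and O9-C8. C6-N4 drops to a single bond. C2-C8, drawn triple in the alkyne, is drawn double in the product, and it still has the methyl group on C2 and the pyridine ring on C8. N4 keeps its cyclopropyl ring. The product holds a five-membered ring made of C2, C8, O9, N4 and C6.

That much the drawing gives. The rest needs numbers. For those numbers, unless something else is named, barriers are counted from the complex of the two partners and given in electronic energy, in the gas phase, at B3LYP-D3(BJ)/def2-SVP. The bond orders are of Wiberg's kind, in the IAO basis.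

Where does the transition state lie? The transition state lies at 35% of the stretch of the path in which the bonds change. The two bonds to look at there are C6-C2 and O9-C8: once 35% of the stretch of the path in which the bonds change lies behind, the electronic energy at B3LYP-D3(BJ)/def2-SVP in the gas phase has come to 14.5 kcal/mol above the complex of the two partners; C6-C2 measures 2.05 Å (bond order 0.42), O9-C8 measures 2.31 Å (0.22). The climb comes out as a barrier of 14.5 kcal/mol at B3LYP-D3(BJ)/def2-SVP in the gas phase, in electronic energy, above the complex of the two partners. Alongside it stands a barrier of 18.9 kcal/mol at ωB97M-V/def2-TZVP//B3LYP-D3(BJ)/def2-SVP in the gas phase, in electronic energy, above the complex of the two partners.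

Which of the two new bonds has come further at the transition state? At the transition state, O9-C8 is less advanced than C6-C2. And how far along are the forming bonds at that point? Early or late is judged here by the bond orders: on average the two forming bonds have come 32% of their way at the transition state (early under 40%, late over 60%), which makes it early; the place on the way, in per cent of the stretch, is a second measure.

Do C6-C2 and O9-C8 change together or one after the other? Along the path O9-C8 lags behind C6-C2. C6-C2 reaches half of its change at 39% of the stretch of the path in which the bonds change, and O9-C8 reaches half of its change at 66% of that stretch. The path runs in one stage.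

Look again at O9-C8 and C6-C2: once 77% of the stretch of the path in which the bonds change lies behind, the electronic energy at B3LYP-D3(BJ)/def2-SVP in the gas phase has come to 5.3 kcal/mol below the complex of the two partners; C6-C2 measures 1.57 Å (bond order 0.91), O9-C8 measures 1.82 Å (0.66).

The path goes on beyond the point at 77% of that stretch: the energy there is still 31.9 kcal/mol above the minimum at the product end of the path. Over the whole step the calculation finds a reaction energy of -37.2 kcal/mol at B3LYP-D3(BJ)/def2-SVP in the gas phase, in electronic energy, between the minima at the two ends of the path.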